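Question: how does the computed barrier for the fragmentation of `N#[C:6][O:8][CH2:1][O:7]O` into `[O:8]=[CH2:1]` and `N#[C:6][O:7]O` differ among the levels of theory applied to it?

Answer. The bonds come from the labelled structures. O7-C6 forms. O8-C6 breaks, and C1-O7 breaks as well. C1-O8, drawn single in the reactant, rises to a double bond in the aldehyde product. In the reactant the cyano carbon C6 is held by O8, the methylene carbon C1 links O8 to O7, and O7 carries the hydroxyl oxygen. The step therefore hands the cyano group from O8 to O7, while C1 leaves with O8. The reacting atoms C6, O8, C1 and O7 form a ring of four atoms at the saddle point.

The saddle point and the minima on both sides of it were optimised at B3LYP-D3(BJ)/def2-SVP in the gas phase; each of the other levels is a single point on those structures. Two questions are open. By how much does the barrier differ when each of the other levels takes the place of the geometry's own? And how high is the barrier at each level?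

A convention for the energies is needed here: energies are given in electronic energy at B3LYP-D3(BJ)/def2-SVP in the gas phase, unless something else is named, and a barrier is counted from the minimum at the reactant end of the path.

The shifts are taken in turn, beginning with the level that keeps the basis set of the optimisation. Set against B3LYP-D3(BJ)/def2-SVP, B3LYP/def2-SVP//B3LYP-D3(BJ)/def2-SVP moves the barrier, counted from the minimum at the reactant end of the path, by 0.2 kcal/mol, which counts as about the same, both in electronic energy in the gas phase. Next stands the level that differs in basis set too. Set against B3LYP-D3(BJ)/def2-SVP, ωB97M-V/def2-TZVP//B3LYP-D3(BJ)/def2-SVP moves the barrier, counted from the minimum at the reactant end of the path, by 1.0 kcal/mol, which counts as about the same, both in electronic energy in the gas phase.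

Now the barriers themselves, in the same order of levels. For this transfer of the cyano group through the ring of four atoms, the barrier in electronic energy above the minimum at the reactant end of the path in the gas phase, always with the saddle point and the minima on both sides as optimised at B3LYP-D3(BJ)/def2-SVP, comes to 71.4 kcal/mol at B3LYP-D3(BJ)/def2-SVP, 71.1 kcal/mol at B3LYP/def2-SVP and 72.4 kcal/mol at ωB97M-V/def2-TZVP.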